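A: On seeing `C[N:6]1[C:4]#[C:1][O:8][CH2:3]1`, the forecaster thought at once of the triple bond drawn between C4 and C1 inside a five-membered ring. It reasoned that both of those carbons would be bent away from the linear arrangement they want. The forecaster concluded that the reactant should lie at a raised energy and should be ready to open.

B: What do the drawn structures themselves say?

A: The ring holds N6, C4, C1, O8 and C3, with a methyl group on N6. C3-N6 breaks. The open chain is `[CH2-:3][O+:8]=[C:1]=[C:4]=[N:6]C`, drawn with a negative formal charge on C3 and a positive one on O8.

B: How did the forecaster get from there to a barrier?

A: The forecaster pictured a plain push of electrons from N6 through the two central carbons toward O8, with the pair of the breaking bond expected to stay on C3, but it mistook the direction: with that pair on C3, the push runs from O8 toward N6. It reasoned that relief of the bent ring would drive the step, so the barrier should be a low one.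

B: And the geometry at the saddle point?

A: The forecaster assumed a heterolytic stretching of the carbon-nitrogen single bond, and it guessed the distance such bonds would reach when the separation of charge is still incomplete. It argued that the relief of the ring would be offset by the cost of separating charge without a medium, so the transition state should be central.

B: Then to the calculation. What is the convention for the energies?

A: Here energies are given in electronic energy at ωB97M-V/def2-TZVP//B3LYP-D3(BJ)/def2-SVP in the gas phase, unless something else is named, and a barrier is counted from the minimum at the reactant end of the path. The ring opening shows a barrier in electronic energy above the minimum at the reactant end of the path at ωB97M-V/def2-TZVP//B3LYP-D3(BJ)/def2-SVP in the gas phase that comes to 44.0 kcal/mol. On that height, the blind forecast of 12.0 kcal/mol for the barrier in electronic energy above the minimum at the reactant end of the path at ωB97M-V/def2-TZVP//B3LYP-D3(BJ)/def2-SVP in the gas phase was 32.0 kcal/mol too low.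

B: What lies at the other end?

A: The calculation gives an 18.8 kcal/mol reaction energy in electronic energy between the minima at the two ends of the path at ωB97M-V/def2-TZVP//B3LYP-D3(BJ)/def2-SVP in the gas phase, and the path runs in one stage.

B: Now the breaking bond. How long is it?

A: The optimised structures have C3-N6 measuring 1.46 Å at the reactant end of the path and C3-N6 measuring 2.28 Å at the transition state. The forecast of 2.05 Å for C3-N6 was 0.23 Å too short.

B: Do the charges on its two atoms move?

A: A word on definitions: the bond orders are of Wiberg's kind, in the IAO basis and the charges are IAO charges, at B3LYP-D3(BJ)/def2-SVP. The methylene carbon carries -0.01 e on C3 at the reactant end of the path and -0.15 e on C3 at the transition state. The nitrogen carries -0.03 e on N6 at the reactant end of the path and -0.11 e on N6 at the transition state.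

B: And the bond orders at the saddle point?

A: There one finds a bond order of 0.34 for C3-N6, a bond order of 1.21 for C3-O8 and a bond order of 1.35 for C1-C4.

B: How far along is the cleavage, then?

A: By bond order, C3-N6 has covered 73% of the way to its product bond order. Concerning the place of the saddle point on the path, the blind forecast that the transition state would be central does not hold: the transition state is late.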